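Take a look at what sits on the reacting atoms in this step: `[CH2:1]=[N+:4]=[N-:7].O=[N+]([O-])c1cccc(C[C:6]#[CH:2])c1>>O=[N+]([O-])c1cccc(C[C:6]2=[CH:2][CH2:1][N:4]=[N:7]2)c1`. C2 carries one hydrogen. C6 carries a methylene group joined to a benzene ring, and that ring has a nitro group meta to the methylene. C1 carries two hydrogens, and N4 and N7 carry no group at all. As drawn, from left to right, this step is a 1,3-dipolar cycloaddition of a diazo compound to an alkyne. Which bonds must form? C1-C2 and N7-C6, and the product holds a ring of five atoms.

How high should the climb be, judging by the structures alone? The forecaster reasoned that the nitro group would exert only a weak pull across the methylene. It thought the benzyl group at C6 would roughly offset that slight help. It expected the triple bond to pay a higher distortion cost than a double bond would. And the energy of the whole step? The forecaster argued that two new sigma bonds would replace a carbon-carbon pi bond and a nitrogen pi bond, so the step should be strongly exothermic. It reasoned that the ring of the product would bring no extra stabilization.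

Now to the calculation. Here the level is ωB97M-V/def2-TZVP//B3LYP-D3(BJ)/def2-SVP in the gas phase, energies are told in electronic energy and a barrier is measured from the separated molecules, save where something else is named. You start from a 15.9 kcal/mol barrier in electronic energy above the separated molecules at ωB97M-V/def2-TZVP//B3LYP-D3(BJ)/def2-SVP in the gas phase. As for the height, the blind forecast of 19.5 kcal/mol for the barrier in electronic energy above the separated molecules at ωB97M-V/def2-TZVP//B3LYP-D3(BJ)/def2-SVP in the gas phase proved 3.6 kcal/mol too high.

Does that settle what the barrier is? Walk through the kinds of energy. Next comes a 17.3 kcal/mol barrier in electronic energy with zero-point energy above the separated molecules at ωB97M-V/def2-TZVP//B3LYP-D3(BJ)/def2-SVP in the gas phase. Enthalpy brings a 16.6 kcal/mol barrier in enthalpy above the separated molecules at ωB97M-V/def2-TZVP//B3LYP-D3(BJ)/def2-SVP in the gas phase. What is the free energy of activation? It is the quantity that enters the rate: the height of the saddle point at a given temperature and standard state, with the thermal terms counted. The harmonic treatment gives a 28.0 kcal/mol barrier in free energy (harmonic, 1 atm) above the separated molecules at ωB97M-V/def2-TZVP//B3LYP-D3(BJ)/def2-SVP in the gas phase. With the low modes treated apart, you read a 28.9 kcal/mol barrier in free energy (low modes after Grimme, 1 atm) above the separated molecules at ωB97M-V/def2-TZVP//B3LYP-D3(BJ)/def2-SVP in the gas phase. Change the standard state and the harmonic treatment gives a 26.1 kcal/mol barrier in free energy (harmonic, 1 M) above the separated molecules at ωB97M-V/def2-TZVP//B3LYP-D3(BJ)/def2-SVP in the gas phase. The low-mode treatment then gives a 27.0 kcal/mol barrier in free energy (low modes after Grimme, 1 M) above the separated molecules at ωB97M-V/def2-TZVP//B3LYP-D3(BJ)/def2-SVP in the gas phase.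

From where do you count? So far the zero was the separated molecules. The two partners also form a complex, and the calculation places a 20.6 kcal/mol barrier in electronic energy above the complex of the two partners at ωB97M-V/def2-TZVP//B3LYP-D3(BJ)/def2-SVP in the gas phase. From that same zero, you find a 22.1 kcal/mol barrier in free energy (harmonic, 1 M) above the complex of the two partners at ωB97M-V/def2-TZVP//B3LYP-D3(BJ)/def2-SVP in the gas phase. And how far apart do the two zeros lie? Counted from the complex of the two partners the barrier in electronic energy at B3LYP-D3(BJ)/def2-SVP in the gas phase is 7.0 kcal/mol higher than counted from the separated molecules. One caution: in a basis of this size each partner borrows the other's basis functions once the two are close, which lowers the complex and the transition state by a few kcal/mol against the separated molecules (basis-set superposition).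

Where does the step lead? The path has a reaction energy that comes to -53.7 kcal/mol in electronic energy between the minima at the two ends of the path at ωB97M-V/def2-TZVP//B3LYP-D3(BJ)/def2-SVP in the gas phase. Beside it stands a reaction energy that comes to -49.2 kcal/mol in electronic energy between the minima at the two ends of the path at B3LYP-D3(BJ)/def2-SVP in the gas phase. The two sides show a reaction energy that comes to -58.2 kcal/mol in electronic energy between the separate, relaxed molecules of the two sides at ωB97M-V/def2-TZVP//B3LYP-D3(BJ)/def2-SVP in the gas phase. The blind forecast of -36.0 kcal/mol for the reaction energy in electronic energy between the separate, relaxed molecules of the two sides at ωB97M-V/def2-TZVP//B3LYP-D3(BJ)/def2-SVP in the gas phase proved 22.2 kcal/mol too high.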